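`C[C:6]#[N+:4][N-:3][C:5](CC#N)=[CH2:9]`

Which bonds have to be made and broken along the chain C6, N4, N3, C5, C9 in `C[C:6]#[N+:4][N-:3][C:5](CC#N)=[CH2:9]>>C[C:6]1=[N:4][N:3]=[C:5](CC#N)[CH2:9]1`? The step drawn here, read from left to right, is a 1,5-electrocyclisation of an N-vinyl nitrile imine. On the left you have an open chain. C6 carries a methyl group and is triple-bonded to N4, which bears the positive charge. N3 bears the negative charge and joins N4 to C5. C5 carries a cyanomethyl group and is double-bonded to C9, a methylene end with two hydrogens. On the right you have a five-membered ring with the two nitrogens side by side, drawn with no formal charges. What is new on the product side? C6-C9 forms, and it closes the ring between the methylene end and the methyl-bearing carbon. Which bond is gone? None is lost outright, as the other drawn changes are changes of bond order. C5-C9 drops to a single bond, and N3-C5 rises to a double bond. C6-N4, triple on the left, is drawn double on the right. Reaction energies are differences between the reactant and the product, each at its lowest located minimum; the geometries come from B3LYP-D3(BJ)/def2-SVP and stay the same at both levels; all energies are electronic energies in the gas phase. This step's reaction energy is -37.3 kcal/mol at B3LYP-D3(BJ)/def2-SVP and -47.9 kcal/mol at ωB97M-V/def2-TZVP; that is a shift of -10.6 kcal/mol. Over 133 counted steps of this class, the same change of level shifts the reaction energy by -11.2 kcal/mol in the median, by -12.4 kcal/mol to -10.3 kcal/mol in eight of ten; this step is among those counted and lies inside that span. For a further step in this class, the class's rule gives that step's reaction energy at ωB97M-V/def2-TZVP as the one at B3LYP-D3(BJ)/def2-SVP less 11.2 kcal/mol, with a margin of 1.2 kcal/mol, as far as that span reaches from the median; what the margin covers is the shift's spread among the counted steps, not the error of either level. This step by the rule: -37.3 kcal/mol less 11.2 kcal/mol comes to -48.5 kcal/mol; the value computed at ωB97M-V/def2-TZVP is -47.9 kcal/mol, a gap of 0.6 kcal/mol, inside the margin.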